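The question is how high the barrier of the step below stands, and how far that number differs from one level of theory to the next.

In the reactant of `C[C:5](=O)[C@@:3]1(C)[CH:2]=[CH:8][C:6](F)=[CH:9]1>>C[C:5](=O)[C@@H:2]1[C:3](C)=[CH:9][C:6](F)=[CH:8]1`, C3 is a ring carbon that carries a methyl group and the acetyl group, whose carbonyl carbon is C5. C3 has no hydrogen. Its neighbour C2 carries one hydrogen and is doubly bonded to C8. On its other side C3 is joined to C9, which is doubly bonded to C6, and C6 carries the fluorine. The ring holds five carbons.

In the product the acetyl group stands on C2, which keeps its hydrogen, and C3 keeps only its methyl group. So C5-C2 forms and C5-C3 breaks. C3-C9 rises to a double bond, and C8-C6 rises to a double bond. C2-C8 drops to a single bond, and C6-C9 drops to a single bond.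

As drawn, from left to right, this step is a [1,5]-sigmatropic shift of an acyl group around a cyclopentadiene ring.

The saddle point and the minima on both sides were optimised at B3LYP-D3(BJ)/def2-SVP, and every other level is a single point on those structures. How high does the saddle point stand above the reactant? What does each of the other levels give for it? And what energy separates the product from the reactant?

Unless something else is named, barriers are counted from the reactant at its lowest located minimum and given in electronic energy, in the gas phase, at B3LYP-D3(BJ)/def2-SVP. For this shift of the acetyl group from C3 to C2, the calculation gives a barrier that comes to 19.3 kcal/mol in electronic energy above the reactant at its lowest located minimum at B3LYP-D3(BJ)/def2-SVP in the gas phase. The next single point brings a barrier that comes to 19.0 kcal/mol in electronic energy above the reactant at its lowest located minimum at B3LYP/def2-SVP//B3LYP-D3(BJ)/def2-SVP in the gas phase. A further functional on the same basis set yields a barrier that comes to 18.0 kcal/mol in electronic energy above the reactant at its lowest located minimum at PBE0-D3(BJ)/def2-SVP//B3LYP-D3(BJ)/def2-SVP in the gas phase. Two single points remain, one basis set after the other: the first yields a barrier that comes to 20.4 kcal/mol in electronic energy above the reactant at its lowest located minimum at M06-2X/6-31G(d)//B3LYP-D3(BJ)/def2-SVP in the gas phase, and the second yields a barrier that comes to 20.2 kcal/mol in electronic energy above the reactant at its lowest located minimum at M06-2X/def2-TZVP//B3LYP-D3(BJ)/def2-SVP in the gas phase.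

Now the product against the reactant. The optimised structures carry a -3.2 kcal/mol reaction energy in electronic energy between the reactant and the product, each at its lowest located minimum at B3LYP-D3(BJ)/def2-SVP in the gas phase. The next two single points bring a -3.8 kcal/mol reaction energy in electronic energy between the reactant and the product, each at its lowest located minimum at B3LYP/def2-SVP//B3LYP-D3(BJ)/def2-SVP in the gas phase and a -3.3 kcal/mol reaction energy in electronic energy between the reactant and the product, each at its lowest located minimum at PBE0-D3(BJ)/def2-SVP//B3LYP-D3(BJ)/def2-SVP in the gas phase. The remaining two bring a -2.5 kcal/mol reaction energy in electronic energy between the reactant and the product, each at its lowest located minimum at M06-2X/6-31G(d)//B3LYP-D3(BJ)/def2-SVP in the gas phase and a -2.8 kcal/mol reaction energy in electronic energy between the reactant and the product, each at its lowest located minimum at M06-2X/def2-TZVP//B3LYP-D3(BJ)/def2-SVP in the gas phase.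

How far does each single point stand from the barrier of the level that found the geometry? Taking the levels in the same order, from B3LYP-D3(BJ)/def2-SVP to B3LYP/def2-SVP//B3LYP-D3(BJ)/def2-SVP the barrier, counted from the reactant at its lowest located minimum, moves by 0.3 kcal/mol: the two values count as about the same; both barriers are in electronic energy in the gas phase. For the next one, from B3LYP-D3(BJ)/def2-SVP to PBE0-D3(BJ)/def2-SVP//B3LYP-D3(BJ)/def2-SVP the barrier, counted from the reactant at its lowest located minimum, falls by 1.3 kcal/mol; both barriers are in electronic energy in the gas phase. Then, with the first of the two remaining basis sets, from B3LYP-D3(BJ)/def2-SVP to M06-2X/6-31G(d)//B3LYP-D3(BJ)/def2-SVP the barrier, counted from the reactant at its lowest located minimum, rises by 1.1 kcal/mol; both barriers are in electronic energy in the gas phase. Finally, from B3LYP-D3(BJ)/def2-SVP to M06-2X/def2-TZVP//B3LYP-D3(BJ)/def2-SVP the barrier, counted from the reactant at its lowest located minimum, moves by 0.9 kcal/mol: the two values count as about the same; both barriers are in electronic energy in the gas phase.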